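The methoxymethyl member: `COCc1ccccc1-[n:8]1[n:5][n:6][c:4](C)[n:3]1>>COCc1ccccc1[N-:8][N+:3]#[C:4]C.[N:5]#[N:6]`

The nitro member: `C[c:4]1[n:6][n:5][n:8](-c2ccccc2[N+](=O)[O-])[n:3]1>>C[C:4]#[N+:3][N-:8]c1ccccc1[N+](=O)[O-].[N:6]#[N:5]`

The pair shown is made of two reactions of a single class: each time, from left to right as drawn, a loss of dinitrogen from a 2-substituted tetrazole to a nitrile imine.

One change between the two structures: the methoxymethyl member carries a methoxymethyl group where the nitro member carries a nitro group. On the left-hand side, each member is one molecule, a tetrazole, with a five-membered ring of four nitrogens and one carbon. The ring runs N8, N5, N6, C4, N3 and back to N8. N8 bears a benzene ring and C4 bears a methyl group. On the right-hand side, each member is two molecules: dinitrogen, made of N5 and N6, and an open chain, the nitrile imine, with the benzene ring on N8, then N3, then C4 with its methyl group. Two bonds break, C4-N6 and N8-N5, and the tetrazole ring is gone. C4-N3 is a ring bond on the left and a triple bond on the right. N5-N6 is a ring bond on the left and the triple bond of dinitrogen on the right. The chain has formal charges that the tetrazole ring lacks: minus on N8, plus on N3. Now the group. On both sides it stands on the benzene ring, on the carbon beside the one bonded to N8. The methoxymethyl group is joined there through its methylene carbon, the nitro group through its nitrogen. It is further off: on none of the atoms whose bonds change, and next to none of them.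

One definition serves both members: right-hand side less left-hand side, taken between the separate, relaxed molecules of the two sides; reaction energies are ranked with their signs, the more negative being the lower, and not ranked at 1.0 kcal/mol or less apart; structures are not part of the comparison: reactants and products are the gas-phase ones in both media; the reaction energies compared are electronic ones, from the single level B3LYP-D3(BJ)/def2-SVP.

Taken in the gas phase, the reaction energy is 19.9 kcal/mol in the methoxymethyl member's case and 13.7 kcal/mol in the nitro member's: the nitro member is lower in reaction energy by 6.2 kcal/mol.

In a conductor-like polarizable continuum model of toluene the methoxymethyl member shows a reaction energy of 20.0 kcal/mol, the nitro member one of 14.5 kcal/mol; the difference comes to 5.5 kcal/mol, and the lower value belongs to the nitro member.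

Run the nitro member's reaction forwards and the methoxymethyl member's backwards, on paper: the energy of that exchange is the nitro member's reaction energy less the methoxymethyl member's.

From the gas phase to the conductor-like model of toluene, +0.1 kcal/mol is the shift of the methoxymethyl member's reaction energy and +0.8 kcal/mol that of the nitro member's; the difference reads -6.2 kcal/mol in the gas phase and -5.5 kcal/mol in the conductor-like model of toluene and so changes by 0.7 kcal/mol.

Within the class (46 counted pairs from 46 reactions), one reaction energy shifts by 1.3 kcal/mol and a pair's difference by 0.3 kcal/mol (median sizes); in eight pairs out of ten the difference changes by 0.8 kcal/mol at most; 29 pairs can be ranked in the gas phase, and in the conductor-like model of toluene the ranking is unchanged in 25, reversed in none and lost, as too close, in 4; this pair was itself counted for the class.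

For one more pair from the class, estimate the difference in the conductor-like model of toluene by the one in the gas phase; eight times out of ten the two lie within 0.8 kcal/mol; of the 29 ranked pairs the ranking survives in 25; single reaction energies are shifted at least twice as much, 1.3 kcal/mol against 0.3 kcal/mol in the median; the 0.8 kcal/mol reflects how the differences scatter, not how accurate the continuum model is.

This pair: a change of 0.7 kcal/mol in the difference, within the 0.8 kcal/mol that covers eight pairs in ten; the nitro member stays the lower member, in the gas phase and in the conductor-like model of toluene.

How often such an estimate holds was counted on some computed cases of the class; for further cases it may hold less often.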